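Exam question: how does the step `COC(=O)c1ccc([C:9]2=[CH:8][CH2:3][S:6][CH:1]=[CH:4]2)cc1>>COC(=O)c1ccc(/[C:9]([CH:8]=[CH2:3])=[CH:4]/[CH:1]=[S:6])cc1` run from its reactant end to its product end, how high is its barrier, and where does its transition state lie?

Answer: the bond that has to be broken is S6-C3, and no bond has to be made between atoms that are unbonded in the reactant. The drawn structures ask for more: S6-C1 rises to a double bond, C3-C8 rises to a double bond and C9-C4 rises to a double bond; C8-C9 drops to a single bond and C4-C1 drops to a single bond.

The reactant `COC(=O)c1ccc([C:9]2=[CH:8][CH2:3][S:6][CH:1]=[CH:4]2)cc1` holds a six-membered ring with one sulfur atom. Going round that ring, S6 is bonded to C3 and C1, C1 to C4, C4 to C9, C9 to C8 and C8 to C3. C3 is the methylene carbon of the ring, and C9 carries a benzene ring with the ester group in the para position. The product `[CH2:3]=[CH:8]/[C:9](=[CH:4]\[CH:1]=[S:6])c1ccc(C(=O)OC)cc1` has no such ring: its chain runs from the methylene end C3 through C8 to C9, and on through C4 and C1 to S6, which ends the chain as a thiocarbonyl sulfur. In the product S6 is bonded to C1 alone.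

The step drawn here, read from left to right, is a six-electron ring opening of a 2H-thiopyran, in which the bond from sulfur to the saturated ring carbon breaks, to an open-chain thiocarbonyl compound with a cis middle double bond.

The path runs in one stage. In what comes next, energies are given in electronic energy at B3LYP-D3(BJ)/def2-SVP in the gas phase, unless something else is named, and a barrier is counted from the minimum at the reactant end of the path. Likewise, by bond order is meant the Wiberg bond order in the IAO basis, by charge the IAO charge.

S6 and C3 are the atoms to follow along the path. At 5% of the stretch of the path in which the bonds change the electronic energy at B3LYP-D3(BJ)/def2-SVP in the gas phase is 6.2 kcal/mol above the minimum at the reactant end of the path, with S6-C3 at 2.00 Å (bond order 0.92).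

At what point does S6-C3 reach the midpoint of its change? S6-C3 reaches half of its change at 46% of the stretch of the path in which the bonds change.

How high does the path go? The calculation gives a 23.0 kcal/mol barrier in electronic energy above the minimum at the reactant end of the path at B3LYP-D3(BJ)/def2-SVP in the gas phase. Beside it stands a 31.0 kcal/mol barrier in electronic energy above the minimum at the reactant end of the path at ωB97M-V/def2-TZVP//B3LYP-D3(BJ)/def2-SVP in the gas phase.

Where does the transition state lie? The transition state comes at 67% of the stretch of the path in which the bonds change. Judged by how far the bond change has come at the transition state, 77% (under 40% early, over 60% late), the transition state is late; the per cent of the stretch says where it lies on the way, which is another measure.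

S6 and C3 are again the atoms to look at there. At 67% of the stretch of the path in which the bonds change the electronic energy at B3LYP-D3(BJ)/def2-SVP in the gas phase is 23.0 kcal/mol above the minimum at the reactant end of the path, with S6-C3 at 2.62 Å (bond order 0.29). The step as a whole has a reaction energy in electronic energy between the minima at the two ends of the path at B3LYP-D3(BJ)/def2-SVP in the gas phase that comes to 21.3 kcal/mol.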